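Question: how does `C=NN(N)C(C)C` fragment into `C=CC` and `C/N=N/N`, and where along the path does the energy reach its top?

Start with the groups as drawn in `C[CH:7]([N:3](N)[N:6]=[CH2:2])[CH3:9]`. N3 carries three substituents: an amino group, the isopropyl carbon C7, and N6, which is doubly bonded to the terminal methylene carbon C2. C7 bears two methyl groups, and one of them is C9 with the hydrogen H9. Counting H9, C9, C7, N3, N6 and C2 gives a ring of six reacting atoms. In the products the former H9 sits on C2. The bond C2-H9 forms, H9-C9 breaks and N3-C7 breaks. C7-C9 rises to a double bond in the alkene fragment, N3-N6 rises to a double bond, and C2-N6 drops to a single bond.

What would one expect from these structures alone? The forecaster reasoned that the hydrogen could migrate around the six-membered array while the electrons shift all at once, so that the path should run in one stage with no resting point on the way. It reasoned that a strong bond from carbon to hydrogen and an unactivated bond from carbon to nitrogen must both be given up, so the barrier should be demanding. The forecaster thought that the lone pair of the amino group would help the new double bond between the nitrogens and would ease the cost somewhat. Within the hydrogen transfer, the forecaster expected the old bond to stretch before the new one tightens, so that H9-C9 would change before C2-H9. The forecaster pictured the transition state as lying midway between the two ends.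

Now follow the path. Two conventions are needed for that: energies are given in electronic energy at B3LYP-D3(BJ)/def2-SVP in the gas phase, unless something else is named, and a barrier is counted from the minimum at the reactant end of the path, and bond orders are Wiberg bond orders in the IAO basis.

On the climb the thing to look at is the link between the isopropyl carbon and its nitrogen, set beside the two bonds of the migrating hydrogen: at 26% of the stretch of the path in which the bonds change the electronic energy at B3LYP-D3(BJ)/def2-SVP in the gas phase is 27.9 kcal/mol above the minimum at the reactant end of the path, with C2-H9 at 1.86 Å (bond order 0.08), H9-C9 at 1.10 Å (0.87), N3-C7 at 1.88 Å (0.72).

Next, look at where the hydrogen stands between its two carbons at the top of the profile: at 58% of that stretch the energy is 41.2 kcal/mol, with C2-H9 at 1.43 Å (bond order 0.40), H9-C9 at 1.32 Å (0.51), N3-C7 at 2.14 Å (0.38). On the two bonds of the hydrogen there, at the transition state, H9-C9 and C2-H9 are about equally far along.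

How high is the top? The calculation gives a barrier of 41.2 kcal/mol in electronic energy above the minimum at the reactant end of the path at B3LYP-D3(BJ)/def2-SVP in the gas phase. On the same geometries the calculation gives a barrier of 44.9 kcal/mol in electronic energy above the minimum at the reactant end of the path at ωB97M-V/def2-TZVP//B3LYP-D3(BJ)/def2-SVP in the gas phase. On the height: the blind forecast of 38.0 kcal/mol for the barrier in electronic energy above the minimum at the reactant end of the path at B3LYP-D3(BJ)/def2-SVP in the gas phase came out 3.2 kcal/mol too low.

Where does the saddle point lie between the two ends? On its position: the blind forecast that the transition state would be central holds: judged by how far the bond changes have come, the transition state is central.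

Do the bonds change in a single sweep or in separate episodes? On the shape of the path: the forecast that the path would run in one stage holds: along the path the bonds change in one stage.

Which of the two bonds of the hydrogen goes ahead of the other? On the sequence: the forecast that H9-C9 would change before C2-H9 along the path stays open: the calculation does not settle it.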